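What barrier and what transition state belong to the step `Cl[C:8]1=[C:9](Cc2ccccc2)[C@@H:5]2CC[C@H:7]1[C:3]2=[O:4]>>[O+:4]#[C-:3].Cl[C:8]1=[CH:7]CC[CH:5]=[C:9]1Cc1ccccc1`? On seeing these structures, the forecaster thought that the step would be strongly downhill, with a bridged bicyclic skeleton traded for a conjugated diene and a very stable small molecule.

The step drawn here, read from left to right, is a cheletropic loss of carbon monoxide from a cyclic ketone to a diene.

The drawn ketone holds a six-membered ring of carbon atoms, bridged by its carbonyl carbon. C3 carries O4 and is bonded to C5 and C7, which are also joined by a two-carbon chain and through the pair C8 and C9. C8 bears the chlorine and is bonded to C7, while C9 bears the benzyl group and is bonded to C5. Two bonds break, C7-C3 and C5-C3. C7-C8 rises to a double bond and C9-C5 rises to a double bond, while C8-C9 drops to a single bond and C3-O4 rises to a triple bond. C3 leaves with O4 as carbon monoxide.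

The forecaster reasoned that a driving force of this kind would make the transition state early. For the two lengths, the forecaster argued that the ring would force C7-C3 and C5-C3 to stretch together and that the substituents would still tip the balance slightly. Stretching C5-C3 would build allylic character with its far end at C8, where the chlorine lone pairs could delocalise into the emerging site. Stretching C7-C3 would put the far end at C9, which would offer only an alkyl-type group. The forecaster therefore expected C5-C3 to be a little the longer of the two at the transition state. For the barrier, the forecaster assumed that loss of carbon monoxide from a bridged ketone of this kind would be facile. The forecaster judged that the conjugation gained in the diene and the chlorine atom would do little beyond the unsubstituted parent.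

Now to what the calculation gives, starting with the two bonds to C3. On the side of C7, the path starts from a C7-C3 distance of 1.55 Å at the reactant end of the path and arrives at a C7-C3 distance of 2.12 Å at the transition state. The forecast of 2.02 Å for C7-C3 was 0.10 Å too short, which counts as a hit. The other bridge bond goes from a C5-C3 distance of 1.54 Å at the reactant end of the path to a C5-C3 distance of 2.11 Å at the transition state. The forecast of 2.15 Å for C5-C3 was 0.04 Å too long, which counts as a hit. Set side by side, C7-C3 at the transition state, 2.12 Å, and C5-C3, 2.11 Å, are about the same.

The bonding comes next. To follow it, note that the bond orders are of Wiberg's kind, in the IAO basis and the charges are IAO charges, at B3LYP-D3(BJ)/def2-SVP. The breaking pair stands at C7-C3 with a bond order of 0.39 at the transition state and C5-C3 with a bond order of 0.40. Around the ring come C7-C8 with a bond order of 1.37, C9-C5 with a bond order of 1.36 and C8-C9 with a bond order of 1.36. Between the bridge carbon and its oxygen stands C3-O4 with a bond order of 2.24.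

The charges can be read atom by atom. The bridge carbon starts as C3 with a charge of 0.40 e at the reactant end of the path and reaches C3 with a charge of 0.19 e at the transition state. One bridgehead runs from C7 with a charge of -0.17 e at the reactant end of the path to C7 with a charge of -0.13 e at the transition state. The other runs from C5 with a charge of -0.16 e at the reactant end of the path to C5 with a charge of -0.11 e at the transition state.

The motion across the saddle point is a mode with a single imaginary frequency of 479i cm-1. In that mode, C7-C3 makes up 50% of the stretching of the two breaking bonds in the imaginary mode. Its partner has its own share: C5-C3 makes up 50% of the stretching of the two breaking bonds in the imaginary mode.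

How do the two breaking bonds relate along the path? Along the path C7-C3 and C5-C3 change together, and the path runs in one stage. At the transition state, C7-C3 and C5-C3 are about equally far along, with a synchronicity of 0.99 at the transition state. On average the two breaking bonds stand at 57% of their change in bond order at the transition state. As for the look of the transition state, the blind forecast that the transition state would be early does not hold: the transition state is central.

The last question is the height of the step. Barriers are counted from the reactant at its lowest located minimum; unless something else is named they are given in electronic energy, in the gas phase, at ωB97M-V/def2-TZVP//B3LYP-D3(BJ)/def2-SVP. For the overall change the calculation arrives at a reaction energy in electronic energy between the separate, relaxed molecules of the two sides at ωB97M-V/def2-TZVP//B3LYP-D3(BJ)/def2-SVP in the gas phase that comes to 9.5 kcal/mol. At this level and in electronic energy, the forecaster's guess of a strongly downhill step does not hold: the step is uphill. The climb to the transition state comes out as a barrier of 39.9 kcal/mol in electronic energy above the reactant at its lowest located minimum at ωB97M-V/def2-TZVP//B3LYP-D3(BJ)/def2-SVP in the gas phase. The blind forecast of 17.0 kcal/mol for the barrier in electronic energy above the reactant at its lowest located minimum at ωB97M-V/def2-TZVP//B3LYP-D3(BJ)/def2-SVP in the gas phase was 22.9 kcal/mol too low.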